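Which bonds change between which atoms in the reaction `N#Cc1cccc([C:3]#[N+:1][O-:7])c1.COC(=O)[C:5]#[C:4]C(F)(F)F>>COC(=O)[c:5]1[o:7][n:1][c:3](-c2cccc(C#N)c2)[c:4]1C(F)(F)F`, and what barrier does the calculation give for this step?

C3 of the nitrile oxide bears a benzene ring, and that ring carries a cyano group meta to C3. In the alkyne, C4 bears a trifluoromethyl group and C5 a methyl ester group. As drawn, from left to right, this step is a 1,3-dipolar cycloaddition of a nitrile oxide to an alkyne.

The reacting chain of `N#Cc1cccc([C:3]#[N+:1][O-:7])c1` is made up of C3, N1 and O7, drawn with a triple bond between C3 and N1, a positive formal charge on N1 and a negative formal charge on O7. The reacting pair of `COC(=O)[C:5]#[C:4]C(F)(F)F` is C4 and C5, drawn with a triple bond between them. None of the three reacting carbons carries hydrogen, and each has one substituent. C3-C4 forms, joining the carbon end of the nitrile oxide to the alkyne carbon that bears the trifluoromethyl group. O7-C5 forms, joining the oxygen end to the alkyne carbon that bears the ester group. In a drawing with alternating ring bonds, C3-N1 drops to a double bond and C4-C5 drops to a double bond. The product `COC(=O)[c:5]1[o:7][n:1][c:3](-c2cccc(C#N)c2)[c:4]1C(F)(F)F` has one new five-membered ring, made of C3, N1, O7, C5 and C4, and the formal charges of the nitrile oxide are gone from it. In this ring, C3 bears the benzene ring, C4 the trifluoromethyl group and C5 the ester group. The cyano group takes no part in the step.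

Both barriers are electronic energies in the gas phase, counted from the separated molecules, on geometries from B3LYP-D3(BJ)/def2-SVP. At B3LYP-D3(BJ)/def2-SVP this step's barrier is 5.5 kcal/mol, at B3LYP-D3(BJ)/def2-TZVP 9.2 kcal/mol: a move by +3.7 kcal/mol. For that change the class's median is +2.8 kcal/mol over 107 steps computed alike; eight of ten lie between +2.2 kcal/mol and +3.7 kcal/mol; this step lies at the upper edge of that span. For a next step of this class computed alike: add the class's median to the barrier at B3LYP-D3(BJ)/def2-SVP and allow for 0.9 kcal/mol: so near the sum came to the barrier at B3LYP-D3(BJ)/def2-TZVP in eight of ten or more of these steps. For this step the sum is 8.3 kcal/mol and the barrier at B3LYP-D3(BJ)/def2-TZVP 9.2 kcal/mol: 0.9 kcal/mol apart, within the allowance.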